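Question: for the fragmentation `N[O:8][CH:7](O)[CH2:2][CH2:6]O>>O[CH:7]=[CH2:2].N[O:8][CH2:6]O`, how high is the barrier, how long are the two breaking bonds at the saddle point, and where does the transition state stand between the two sides?

The forecaster could see the drawn structures, the list of bonds that change, and what was asked. No energy, length, bond order or charge was before it. The reactant is `N[O:8][CH:7](O)[CH2:2][CH2:6]O`. In it O8, which bears the amino group, is bonded to C7; C7 also bears a hydroxyl group and is bonded to C2; C2 is bonded to C6, and C6 bears the other hydroxyl group. The products are `O[CH:7]=[CH2:2]` and `N[O:8][CH2:6]O`. Setting the two sides next to each other, C6-O8 forms, C6-C2 breaks, C7-O8 breaks, and C7-C2 rises to a double bond. The four atoms C7, O8, C6 and C2 form a four-membered ring at the saddle point.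

The forecaster reasoned that a shift of one group across so small a ring is poorly matched in orbital terms, so it expected a high barrier. It thought that the hydroxyl group on C7 would donate toward that carbon as O8 departs, and that the hydroxyl group on C6 would do the same there. The forecaster pictured a transition state with separated charge, in which O8 would be partly negative and the two oxygen-bearing carbons partly positive. It argued that this polar character should keep the barrier under the values that it would give to hydrocarbon shifts of the same kind. On geometry, the forecaster expected both breaking bonds to be stretched to a like degree. It judged that bond breaking and bond making would be balanced around the ring and that the reaction energy would be small, so it guessed a central transition state.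

The energies are electronic energies at B3LYP-D3/TZVP in the gas phase, each side as the set optimised it, each molecule on its own: the energies and the saddle point come from the RGD1 data set, which assigned the saddle point to this reaction with a trained classifier and reports no path followed from it at a DFT level. Ours are the bond orders (Wiberg, IAO basis) and the IAO charges, at B3LYP-D3(BJ)/def2-SVP on the set's geometries.

The geometry of the four-membered ring comes next. The saddle point shows 2.24 Å for C6-O8 and 2.48 Å for C6-C2 and 2.00 Å for C7-O8 at the transition state. The bond orders belong to the same picture: the calculation gives a bond order of 0.33 for C6-O8 and a bond order of 1.45 for C7-C2. On the two breaking bonds: the bond order of C6-C2 at the transition state, 0.35, and that of C7-O8, 0.34, are about the same. On how far each bond has come: C6-O8 stands at 34% of its change in bond order at the transition state, C6-C2 stands at 65% of its change in bond order, and C7-O8 stands at 63% of its change in bond order. By this measure bond breaking runs ahead of bond making, where the forecaster had expected a balance. Over all three, the three forming and breaking bonds have made 54% of their change in bond order on average. The charges on the ring atoms speak to the question of charge separation. The calculation gives -0.45 e on O8 and -0.42 e on C2. For the two oxygen-bearing carbons it gives 0.20 e on C7 and 0.03 e on C6.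

Now the energies. The calculation gives a barrier of 88.9 kcal/mol above the reactant. For the two sides it gives a reaction energy of 24.5 kcal/mol. At this level, the calculation puts the separate products further uphill than the forecast of a small reaction energy implied. For the back reaction it gives a reverse barrier above the separate products that comes to 64.4 kcal/mol.

The verdicts, item by item. On the height: the blind forecast of 52.0 kcal/mol for the barrier lies 36.9 kcal/mol under the calculated value. On the carbon-carbon bond of the ring: the blind forecast of 2.10 Å for C6-C2 at the transition state is 0.38 Å shorter than the calculated value. On the carbon-oxygen bond that breaks: the forecast of 2.05 Å for C7-O8 is 0.05 Å longer than the calculated value and counts as a hit. On the place of the saddle point between the two sides: the blind forecast that the transition state would be central holds: this is a central transition state.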